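The two molecules are `O[CH2:3][OH:6]`, a carbon atom C3 that carries two hydroxyl groups and two hydrogens, and `[H]/[N:11]=[N:8]/[N:10]=[CH2:5]`, a chain of three nitrogens that ends in the methylene carbon C5 on one side and in a hydrogen on N11 on the other. With labels the step is `O[CH2:3][OH:6].[H]/[N:11]=[N:8]/[N:10]=[CH2:5]>>[H]/[O+]=[CH:3]\[O-:6].[NH2:11]/[N:8]=[NH+:10]/[CH2-:5]`. As drawn, C3 bears H3 and is bonded to O6, which bears H6. In the chain, N10 is doubly bonded to C5 and singly bonded to N8, and N8 is doubly bonded to N11. Two hydrogens change hands in the same step: C3-H3 breaks and H3-N10 forms, O6-H6 breaks and H6-N11 forms. Within the chain, N8-N10 rises to a double bond and N8-N11 and C5-N10 drop to single bonds; in the other molecule, as drawn, the bond from C3 to the unlabelled oxygen rises to a double bond. The products are drawn with formal charges: `[H]/[O+]=[CH:3]\[O-:6]` has a positive oxygen and a negative O6, and `[CH2-:5]/[NH+:10]=[N:8]/[NH2:11]` has a positive N10 next to a negative C5. At the saddle point seven of the eight named atoms form a ring, and one bond that changes among the eight lies outside it.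

The stationary points were optimised at B3LYP-D3(BJ)/def2-SVP, and the remaining levels are single points on those structures. As a convention, energies are given in electronic energy at B3LYP-D3(BJ)/def2-SVP in the gas phase, unless something else is named, and a barrier is counted from the separated molecules. How far does the barrier of this double hydrogen transfer differ among the levels applied, and in which direction?

The shifts come before the barriers. With the same basis set, set against B3LYP-D3(BJ)/def2-SVP, B3LYP/def2-SVP//B3LYP-D3(BJ)/def2-SVP raises the barrier, counted from the separated molecules, by 4.6 kcal/mol, both in electronic energy in the gas phase. For the next level, set against B3LYP-D3(BJ)/def2-SVP, M06-2X/def2-TZVP//B3LYP-D3(BJ)/def2-SVP raises the barrier, counted from the separated molecules, by 19.4 kcal/mol, both in electronic energy in the gas phase. For the final level of the set, set against B3LYP-D3(BJ)/def2-SVP, ωB97M-V/def2-TZVP//B3LYP-D3(BJ)/def2-SVP raises the barrier, counted from the separated molecules, by 20.4 kcal/mol, both in electronic energy in the gas phase.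

As for the barriers themselves, on the geometries optimised at B3LYP-D3(BJ)/def2-SVP, the saddle point's and those of the minima on both sides, the barrier in electronic energy above the separated molecules in the gas phase comes to 25.7 kcal/mol at B3LYP-D3(BJ)/def2-SVP, 30.3 kcal/mol at B3LYP/def2-SVP, 45.1 kcal/mol at M06-2X/def2-TZVP and 46.1 kcal/mol at ωB97M-V/def2-TZVP.

What of the energy balance between the two sides? The geometry's own level yields a reaction energy in electronic energy between the separate, relaxed molecules of the two sides at B3LYP-D3(BJ)/def2-SVP in the gas phase that comes to -6.7 kcal/mol. Next stands a reaction energy in electronic energy between the separate, relaxed molecules of the two sides at B3LYP/def2-SVP//B3LYP-D3(BJ)/def2-SVP in the gas phase that comes to -6.7 kcal/mol. The third entry is a reaction energy in electronic energy between the separate, relaxed molecules of the two sides at M06-2X/def2-TZVP//B3LYP-D3(BJ)/def2-SVP in the gas phase that comes to -0.1 kcal/mol. The series closes with a reaction energy in electronic energy between the separate, relaxed molecules of the two sides at ωB97M-V/def2-TZVP//B3LYP-D3(BJ)/def2-SVP in the gas phase that comes to -0.6 kcal/mol.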